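The groups on and next to the reacting atoms can be read straight off the drawing: `COC(=O)[C:5](C#N)=[N+:1]=[N-:3].N#C[C:8]#[CH:7]>>COC(=O)[C@@:5]1(C#N)[N:1]=[N:3][C:8](C#N)=[CH:7]1`.

The step drawn here, read from left to right, is a 1,3-dipolar cycloaddition of a diazo compound to an alkyne.

What sits at each reacting atom? In the diazo compound, C5 bears an ester group and a cyano group and is double-bonded to N1, which carries the formal positive charge. N3, at the end of the chain, carries the formal negative charge. In the alkyne, C7 bears one hydrogen, C8 bears a cyano group, and the two carbons share the triple bond.

Which bonds are new on the product side? Two bonds form, C5-C7 and N3-C8, and the ring they close holds five atoms: C5, N1, N3, C8 and C7.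

Which bonds are gone? No atom leaves its partner. C5-N1 drops to a single bond, and C7-C8 drops to a double bond.

What is the product, then? It is one neutral molecule made from the two reactants, and the formal charges on N1 and N3 are gone. C5 now carries four different substituents, and the drawing gives it one configuration.

The comparison is of electronic energies in the gas phase; one set of geometries, optimised at B3LYP-D3(BJ)/def2-SVP, serves both levels; by reaction energy is meant the difference between the separate, relaxed molecules of the two sides.

For this step the calculation gives a reaction energy of -33.7 kcal/mol at B3LYP-D3(BJ)/def2-SVP and of -38.0 kcal/mol at ωB97M-V/def2-TZVP: a shift of -4.3 kcal/mol.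

Within the class, over 479 counted steps, the same change of level shifts the reaction energy by -2.4 kcal/mol in the median, by -4.2 kcal/mol to -0.6 kcal/mol in eight of ten; among those counted, this step lies under that span.

As to a further step of the class, take 2.4 kcal/mol off its reaction energy at B3LYP-D3(BJ)/def2-SVP to estimate the one at ωB97M-V/def2-TZVP, give or take 1.8 kcal/mol, as far as that span reaches from the median; the margin tells how well the one level can stand in for the other in this class, not how accurate either is.

For this step the rule yields -33.7 kcal/mol less 2.4 kcal/mol, that is -36.1 kcal/mol, where ωB97M-V/def2-TZVP gives -38.0 kcal/mol, 1.9 kcal/mol away, outside the margin.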